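In `Cl[C:7]1=[CH:6][CH:9]=[CH:2]C1` the chlorine sits on C7, one terminus of a diene that runs through C6 and C9 to C2, and a methylene group joins C7 and C2 into a five-membered ring. The partner `[CH2:5]=[CH2:4]` carries only hydrogen atoms. In the product `Cl[C@@:7]12C[C@@H:2]([CH:9]=[CH:6]1)[CH2:4][CH2:5]2` C7-C5 and C2-C4 are new bonds, C6-C9 rises to a double bond while C7-C6, C9-C2 and C5-C4 drop to single bonds, and C7 has become a bridgehead that still bears the chlorine. At the transition state the reacting atoms form a ring of six atoms.

The forecaster reasoned that the ring already fixes the diene termini in the arrangement that the addition needs. It reasoned that the bare alkene offers no polar match, and that the pull and the push of the chlorine would largely cancel. The barrier was therefore expected close to that of the parent diene, with a small addition expected from the substituent at a bond-forming terminus and from conjugation that should fade at C7. For the reaction energy the forecaster argued that trading two pi bonds for two sigma bonds should release much energy, and that the bicyclic skeleton and the chlorine on a saturated bridgehead would take some of it back.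

A convention comes before any number: unless something else is named, an energy here is an electronic energy at ωB97M-V/def2-TZVP on geometries from B3LYP-D3(BJ)/def2-SVP in the gas phase, and a barrier is counted from the separated molecules. For the saddle point the calculation finds a barrier in electronic energy above the separated molecules at ωB97M-V/def2-TZVP//B3LYP-D3(BJ)/def2-SVP in the gas phase that comes to 17.9 kcal/mol. The blind forecast of 21.0 kcal/mol for the barrier in electronic energy above the separated molecules at ωB97M-V/def2-TZVP//B3LYP-D3(BJ)/def2-SVP in the gas phase was 3.1 kcal/mol too high. Across the whole step there is a -33.2 kcal/mol reaction energy in electronic energy between the separate, relaxed molecules of the two sides at ωB97M-V/def2-TZVP//B3LYP-D3(BJ)/def2-SVP in the gas phase. On this second quantity, the blind forecast of -37.0 kcal/mol for the reaction energy in electronic energy between the separate, relaxed molecules of the two sides at ωB97M-V/def2-TZVP//B3LYP-D3(BJ)/def2-SVP in the gas phase was 3.8 kcal/mol too low.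

The same saddle point can be quoted in other kinds of energy. As to vibrations at rest, going from electronic energy to electronic energy with zero-point energy at B3LYP-D3(BJ)/def2-SVP in the gas phase raises the barrier, counted from the separated molecules, by 2.4 kcal/mol. For the thermal step, going from electronic energy to enthalpy at B3LYP-D3(BJ)/def2-SVP in the gas phase raises the barrier, counted from the separated molecules, by 1.1 kcal/mol. With the entropy included, going from electronic energy to free energy (harmonic, 1 atm) at B3LYP-D3(BJ)/def2-SVP in the gas phase raises the barrier, counted from the separated molecules, by 13.9 kcal/mol. The treatment of low modes after Grimme places each vibration's entropy between that of a harmonic oscillator and that of a free rotor, closer to the rotor the softer the vibration, while zero-point energy and enthalpy stay harmonic. With this treatment and the other standard state the result is a barrier in free energy (low modes after Grimme, 1 M) above the separated molecules at ωB97M-V/def2-TZVP//B3LYP-D3(BJ)/def2-SVP in the gas phase that comes to 30.0 kcal/mol.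

The starting point of the count remains. From the other zero the computed value is a barrier in electronic energy above the complex of the two partners at ωB97M-V/def2-TZVP//B3LYP-D3(BJ)/def2-SVP in the gas phase that comes to 20.4 kcal/mol. At the level of the geometries, counted from the complex of the two partners the barrier in electronic energy at B3LYP-D3(BJ)/def2-SVP in the gas phase is 3.7 kcal/mol higher than counted from the separated molecules. One caution: in a basis of this size each partner borrows the other's basis functions once the two are close, which lowers the complex and the transition state by a few kcal/mol against the separated molecules (basis-set superposition).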